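At the reactant end of the path stands `[H]/N=C(/N)[CH2:1][CH:3](N)[C-:4]=[NH2+:5]`. C3 is a carbon with one hydrogen and an amino group. It is bonded to the methylene carbon C1 on one side and to C4 on the other. C4 is drawn with a negative formal charge and a double bond to N5, which carries two hydrogens and the positive formal charge. C1 links this part of the chain to the amidine group, which appears unchanged on both sides of the reaction.

The product is `[H]/N=C(/N)[CH2:1]/[C:4]([NH2:5])=[CH:3]/N`. Reading the two drawings against each other gives the list of changes. C1-C3 breaks. C1-C4 forms. C4-N5 drops to a single bond, and C4-C3 rises to a double bond. The methylene carbon, with the amidine group attached, therefore moves from one carbon to its neighbour. C1, C3 and C4 are the reacting atoms, and at the transition state they form a ring of three atoms.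

Three questions are open. How high is the climb? Where on the path does the transition state lie? And how do the bond that C1 gives up and the bond that it takes up stand relative to each other at the top?

Two conventions come before any number. For the bonds, charges are IAO charges and bond orders are Wiberg bond orders in the IAO basis. For the energies, energies are given in electronic energy at B3LYP-D3(BJ)/def2-SVP in the gas phase, unless something else is named, and a barrier is counted from the minimum at the reactant end of the path.

The thing to look at on the way up is the position of C1 between its two carbon neighbours, given by its two distances and the bond orders that go with them. The calculation finds that at 27% of the stretch of the path in which the bonds change the electronic energy at B3LYP-D3(BJ)/def2-SVP in the gas phase is 28.5 kcal/mol above the minimum at the reactant end of the path, with C1-C4 at 2.21 Å (bond order 0.18), C1-C3 at 1.93 Å (0.64).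

Where is the top? According to the calculation, the transition state lies at 43% of the stretch of the path in which the bonds change. As for its character, judged by how far the bond changes have come, the transition state is central.

How do the two bonds of C1 stand there? The calculation finds that at the transition state, C1-C4 is less advanced than C1-C3. Each bond also has its own midpoint on the path. For the bond to the old neighbour, C1-C3 is half changed at 38% of the stretch of the path in which the bonds change. For the bond to the new neighbour, C1-C4 is half changed at 53% of that stretch.

Does the path pause anywhere between the two ends? By the calculation, the path has a single stage.

Beyond the top, the same two distances of C1 are again the thing to read, now on the product side of the saddle. The calculation finds that at 49% of the stretch of the path in which the bonds change the electronic energy at B3LYP-D3(BJ)/def2-SVP in the gas phase is 32.1 kcal/mol above the minimum at the reactant end of the path, with C1-C4 at 2.04 Å (bond order 0.45), C1-C3 at 2.13 Å (0.33).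

The height of the climb remains. For the path itself the calculation gives a 32.7 kcal/mol barrier in electronic energy above the minimum at the reactant end of the path at B3LYP-D3(BJ)/def2-SVP in the gas phase. On the same geometries, the second level gives a 35.3 kcal/mol barrier in electronic energy above the minimum at the reactant end of the path at ωB97M-V/def2-TZVP//B3LYP-D3(BJ)/def2-SVP in the gas phase.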